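Notes on one step, reading from the structures: `COC[N:8]=[N+:4]=[N-:2].C/[CH:7]=[CH:5]/[N+](=O)[O-]>>COC[N:8]1[N:4]=[N:2][C@@H:7](C)[C@@H:5]1[N+](=O)[O-]`.

The forecaster thought the nitro group would control everything in this step. As drawn, from left to right, this step is a 1,3-dipolar cycloaddition of an azide to an alkene. Partner A is `COC[N:8]=[N+:4]=[N-:2]`, which bears N2, N4 and N8, and partner B is `C/[CH:7]=[CH:5]/[N+](=O)[O-]`, which bears C5 and C7.

Reading the drawing: N8 carries the methoxymethyl group, N2 is the open end of the azide chain, C5 carries the nitro group and C7 carries the methyl group. Two bonds form, N8-C5 and N2-C7, and the new ring has five atoms: N8, N4, N2, C7 and C5. C5-C7 drops to a single bond, N8-N4 drops to a single bond too, and the double bond of the ring ends up between N4 and N2.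

Now the reasoning, from the structures alone. The forecaster reasoned that the nitro group would pull electron density out of the alkene. It reasoned that this pull would lower the empty orbital of the alkene and make C7 the electrophilic site. The forecaster mistakenly thought the terminal N2 would be the most nucleophilic azide nitrogen, since the formal negative charge would sit there; the nucleophilic end of an azide is in fact the substituted nitrogen, here N8. On that mistaken premise, the forecaster expected this polarized pairing of N2 with C7 to bring the barrier down against an alkene without the nitro group. The methyl on C7 should add a penalty. N2-C7 should be the shorter forming bond at the transition state. N8-C5 should be the longer one because, on the same mistaken premise, N8 would be the less nucleophilic nitrogen. The forecaster judged that both forming bonds would stay long compared with the final single bonds. It concluded that the transition state would be early, and that a clearly exothermic ring closure would go with that.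

On to the calculation. In it, the path runs in one stage. Energies come next, and one convention covers them: energies are given in electronic energy at ωB97M-V/def2-TZVP//B3LYP-D3(BJ)/def2-SVP in the gas phase and a barrier is counted from the separated molecules, unless something else is named. The whole step comes with a -33.1 kcal/mol reaction energy between the separate, relaxed molecules of the two sides, in electronic energy at ωB97M-V/def2-TZVP//B3LYP-D3(BJ)/def2-SVP in the gas phase.

Next is the cost of reaching the saddle point from the two partners. The 24.9 kcal/mol of electronic energy to distort partner A, the 10.2 kcal/mol of electronic energy to distort partner B and the electronic interaction energy of -23.8 kcal/mol between them add up to the barrier of 11.3 kcal/mol in electronic energy above the separated molecules at B3LYP-D3(BJ)/def2-SVP in the gas phase. The electronic distortion energy of partner B at B3LYP-D3(BJ)/def2-SVP in the gas phase, 10.2 kcal/mol, is smaller than that of partner A, 24.9 kcal/mol.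

A continuum medium is a side question worth noting for later. Going from the gas phase to a conductor-like polarizable continuum model of acetonitrile at B3LYP-D3(BJ)/def2-SVP, in electronic energy, raises the barrier, counted from the separated molecules, by 3.3 kcal/mol, and going from the gas phase to a conductor-like polarizable continuum model of toluene at B3LYP-D3(BJ)/def2-SVP, in electronic energy, raises the barrier, counted from the separated molecules, by 1.9 kcal/mol.

Back to the height of the barrier across the functionals. One set of structures, the saddle point and the minima on both sides as optimised at B3LYP-D3(BJ)/def2-SVP, gives a barrier in electronic energy above the separated molecules in the gas phase of 11.3 kcal/mol at B3LYP-D3(BJ)/def2-SVP, 20.9 kcal/mol at M06-2X/def2-TZVP, 16.4 kcal/mol at PBE0-D3(BJ)/def2-TZVP, 18.2 kcal/mol at ωB97X-D/6-311+G(d,p) and 19.1 kcal/mol at ωB97M-V/def2-TZVP. The blind forecast of 15.0 kcal/mol for the barrier in electronic energy above the separated molecules at ωB97M-V/def2-TZVP//B3LYP-D3(BJ)/def2-SVP in the gas phase lies 4.1 kcal/mol under the calculated value.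

Now the geometry of the saddle point, bond by bond. The optimised structure has an N8-C5 distance of 2.10 Å at the transition state. The forecast of 2.40 Å for N8-C5 is 0.30 Å longer than the calculated value. For the other forming bond, the structure has an N2-C7 distance of 2.03 Å. The forecast of 2.15 Å for N2-C7 is 0.12 Å longer than the calculated value and counts as a hit. The closed ring has an N8-C5 distance of 1.43 Å at the product end of the path and an N2-C7 distance of 1.48 Å.

Bond orders are the last thing to look at, and a note on them first: the charges are IAO charges and the bond orders are of Wiberg's kind, in the IAO basis, at B3LYP-D3(BJ)/def2-SVP. Of the two new bonds, the saddle point shows a bond order of 0.34 for N8-C5 at the transition state and a bond order of 0.43 for N2-C7. Among the bonds already there, it has a bond order of 1.45 for N8-N4, a bond order of 1.43 for C5-C7 and a bond order of 2.05 for N4-N2. N8-C5 has covered 33% of the way to its product bond order, and N2-C7 has covered 44% of the way to its product bond order. On average the two forming bonds stand at 38% of their change in bond order, alongside a synchronicity of 0.86 at the transition state.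

Where on the path does this saddle point stand? The blind forecast that the transition state would be early holds: this is an early transition state.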